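Which groups sit on the reacting atoms? The reaction as drawn is `CC(C)(C)[N+:5](=[CH2:6])[O-:7].C[Se][CH:3]=[CH2:9]>>C[Se][C@@H:3]1[O:7][N:5](C(C)(C)C)[CH2:6][CH2:9]1`. In the first partner, the positively charged N5 carries a tert-butyl group, the methylene carbon C6 and the negatively charged oxygen O7. In the second partner, a methylseleno group stands on C3, and C3 is double-bonded to the methylene end C9. Two bonds must form, C6-C9 and O7-C3. That closes a ring of five atoms: O7, N5, C6, C9 and C3.

As drawn, from left to right, this step is a 1,3-dipolar cycloaddition of a nitrone to an alkene.

How high should the climb be, and how much should the step release? The forecaster reasoned that the groups on the reacting atoms would do little to the barrier. It expected the methylseleno group to lower the barrier only mildly. The forecaster assumed that distortion of the two partners would largely set the barrier. The forecaster argued that exchanging the alkene pi bond and the carbon-nitrogen pi bond for two single bonds should pay strongly. It expected the saturated ring to take back only a little of that gain.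

What does the calculation say about the climb? What follows is electronic energy at ωB97M-V/def2-TZVP on geometries from B3LYP-D3(BJ)/def2-SVP in the gas phase, with each barrier counted from the separated molecules, wherever nothing else is named. The saddle point of this step stands at a 10.9 kcal/mol barrier at ωB97M-V/def2-TZVP//B3LYP-D3(BJ)/def2-SVP in the gas phase, in electronic energy, above the separated molecules.

The blind forecast of 13.5 kcal/mol for the barrier in electronic energy above the separated molecules at ωB97M-V/def2-TZVP//B3LYP-D3(BJ)/def2-SVP in the gas phase turned out 2.6 kcal/mol too high.

Where else can the count start? The two partners can also form a complex, the minimum at the reactant end of the path. The same saddle point then carries a 16.8 kcal/mol barrier at ωB97M-V/def2-TZVP//B3LYP-D3(BJ)/def2-SVP in the gas phase, in electronic energy, above the complex of the two partners. The two zeros can also be set side by side at the level of the geometries. Counted from the complex of the two partners the barrier in electronic energy at B3LYP-D3(BJ)/def2-SVP in the gas phase is 8.8 kcal/mol higher than counted from the separated molecules. One caution: in a basis of this size each partner borrows the other's basis functions once the two are close, which lowers the complex and the transition state by a few kcal/mol against the separated molecules (basis-set superposition).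

What does the method do to the climb? One set of structures, the saddle point and the minima on both sides as optimised at B3LYP-D3(BJ)/def2-SVP, gives a barrier in electronic energy above the separated molecules in the gas phase of 5.4 kcal/mol at B3LYP-D3(BJ)/def2-SVP, 4.6 kcal/mol at B3LYP-D3(BJ)/6-31G(d), 7.1 kcal/mol at M06-2X/6-31G(d) and 10.9 kcal/mol at ωB97M-V/def2-TZVP. Keeping the functional and changing the basis set, in electronic energy in the gas phase, the change from B3LYP-D3(BJ)/def2-SVP to B3LYP-D3(BJ)/6-31G(d)//B3LYP-D3(BJ)/def2-SVP moves the barrier, counted from the separated molecules, by 0.8 kcal/mol: the two values count as about the same. Changing the functional as well, in electronic energy in the gas phase, the change from B3LYP-D3(BJ)/def2-SVP to M06-2X/6-31G(d)//B3LYP-D3(BJ)/def2-SVP raises the barrier, counted from the separated molecules, by 1.7 kcal/mol.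

Where does the step lead? It ends in the ring `C[Se][C@H]1CCN(C(C)(C)C)O1`. The step has a -35.1 kcal/mol reaction energy at ωB97M-V/def2-TZVP//B3LYP-D3(BJ)/def2-SVP in the gas phase, in electronic energy, between the separate, relaxed molecules of the two sides.

The blind forecast of -31.0 kcal/mol for the reaction energy in electronic energy between the separate, relaxed molecules of the two sides at ωB97M-V/def2-TZVP//B3LYP-D3(BJ)/def2-SVP in the gas phase turned out 4.1 kcal/mol too high.

The path has a -29.1 kcal/mol reaction energy at ωB97M-V/def2-TZVP//B3LYP-D3(BJ)/def2-SVP in the gas phase, in electronic energy, between the minima at the two ends of the path. The geometries' own method yields a -22.6 kcal/mol reaction energy at B3LYP-D3(BJ)/def2-SVP in the gas phase, in electronic energy, between the minima at the two ends of the path.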